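How far along its path does the saddle point of the step `COc1ccccc1[C:7]#[N+:9][O-:1].C1[CH:2]=[CH:8]1>>COc1ccccc1[C:7]1=[N:9][O:1][C@@H:8]2C[C@H:2]12` lie, and where does that place it among the steps of its class?

At the saddle point the reacting atoms form a ring of five atoms: C7, N9, O1, C8 and C2. Three of these atoms come from `COc1ccccc1[C:7]#[N+:9][O-:1]`, a chain in which C7 is triply bonded to N9 and N9 is singly bonded to O1, with a formal plus charge on N9 and a formal minus charge on O1. The other two come from `[CH:8]1=[CH:2]C1`, where C2 and C8 are the two ends of a carbon-carbon double bond.

As drawn, from left to right, this step is a 1,3-dipolar cycloaddition of a nitrile oxide to an alkene.

The groups at the reacting atoms are these. C7 bears a benzene ring, and the ring position next to the carbon that holds C7 carries a methoxy group. N9 and O1 bear no further group. C2 and C8 each bear one hydrogen, and both are bonded to the same methylene carbon, so the alkene is a cyclopropene with its double bond inside a three-membered ring.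

Two bonds form. C7-C2 is a new bond between the carbon of the nitrile oxide and one alkene carbon, and O1-C8 is a new bond between the oxygen of the nitrile oxide and the other alkene carbon. C7-N9 drops to a double bond. C2-C8 drops to a single bond. N9-O1 is drawn as a single bond on both sides. No bond breaks as drawn, and the formal charges on N9 and O1 are gone from the drawn product.

That product is `COc1ccccc1[C:7]1=[N:9][O:1][C@@H:8]2C[C@H:2]12`. A new ring closes through C7, N9, O1, C8 and C2, and the methylene carbon stays bonded to C2 and C8, so a cyclopropane ring shares the C2-C8 bond with the new ring. C2 and C8 each still hold their hydrogen and are stereocentres as drawn. The benzene ring, the methoxy group and the methylene carbon take no part in the bonds that change.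

Counted from the complex of the two partners, the energies are electronic, at B3LYP-D3(BJ)/def2-SVP in the gas phase; how far a bond has come is measured by the share made of its change in Wiberg bond order from end to end of the path. This step's barrier is 10.7 kcal/mol and its reaction energy -60.1 kcal/mol. At the saddle point C7-C2 measures 2.25 Å (bond order 0.25) and O1-C8 measures 2.40 Å (bond order 0.19). At the saddle point the two forming bonds have come 21% of their way on the mean; its class, 1,461 steps computed alike, has a median of 26%, with eight of ten from 21% to 31%: this step lies at the lower edge of that span, within a point of its end. Up to a reaction energy of -34.6 kcal/mol, their median, these steps make up the more downhill half, with saddle points at a median of 24%; the other half at 29%: in this class the bonds have come less far at the saddle points of the more downhill steps; this step is of the more downhill half. Beside two other classes computed alike, from the most downhill on, each with its median reaction energy and the median of how far the bonds have come at its saddle points: this step's class, 1,461 steps: -34.6 kcal/mol, 26%; a four-electron ring opening of a 2H-oxete, 209 steps: -27.6 kcal/mol, 48%; a [2+2] cycloreversion of a beta-lactam to an alkene and an isocyanate, 34 steps: +13.8 kcal/mol, 66%. Within 5 points of the median of this step's class: there lie eight of ten or more of its steps, and so much a next step of the class has to allow for; less far the more downhill that next step is. On the same geometries the more reliable ωB97M-V/def2-TZVP puts this step's reaction energy about 6 kcal/mol lower than B3LYP-D3(BJ)/def2-SVP does, which would make it about -66 kcal/mol. At ωB97M-V/def2-TZVP the median reaction energy for this step's class would be about -45 kcal/mol in place of -34.6 kcal/mol.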